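The bonds to be made and broken are those of this reaction: `FC(F)(F)[C:5]([CH:6]=[CH2:7])=[CH2:9].COC(=O)[C:4](Cl)=[CH2:8]>>COC(=O)[C@:4]1(Cl)[CH2:9][C:5](C(F)(F)F)=[CH:6][CH2:7][CH2:8]1`. The first molecule is an open-chain diene of four carbons, with the double bonds C5-C9 and C7-C6 joined through the single bond C6-C5. Its two ends, C7 and C9, are methylene carbons; C6 carries one hydrogen, and C5, an inner carbon of the diene, carries a trifluoromethyl group. The second molecule is the dienophile, an alkene with the double bond C8-C4: C8 is a methylene end, and C4 carries a chlorine atom and a methoxycarbonyl group. Two bonds form, and no bond breaks outright: C7-C8 joins a diene end to the methylene end of the dienophile, and C9-C4 joins the other diene end to the carbon with the chlorine atom. In the same step, C8-C4, C5-C9 and C7-C6 each drop to a single bond, and C6-C5 rises to a double bond. The reacting atoms form a ring of six atoms at the transition state, which is exo with the methoxycarbonyl group as reference group, and s-cis at the carbonyl group on C4. New in the product is a six-membered carbon ring, in which C4 bears the chlorine atom and the ester group.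

50 reactions that we have computed ourselves make up a card (the numbers of one class's reactions, counted together) of this reaction's class: each is, as drawn, a Diels-Alder reaction; without exception they pair itaconic anhydride or a monosubstituted alkene with a 1-substituted or 2-substituted open-chain diene, or a 1,1-disubstituted alkene with a 2-substituted one; of each the card counts the path that puts the dienophile's carbonyl group on its double bond exo (away from the diene's inner carbons) and places the carbon that bears it 1,3 to the diene's substituted carbon on the new ring. Measured from the separated molecules, every barrier here is an electronic energy at ωB97M-V/def2-TZVP//B3LYP-D3(BJ)/def2-SVP in the gas phase. Eight of ten barriers of the card lie between 15.3 kcal/mol and 22.0 kcal/mol; the median is 16.7 kcal/mol. The card's test on itself: each member is left out in turn and given the median of the others; the mean absolute error is 2.0 kcal/mol, and 72% of the estimates lie within two kcal/mol. Made without this reaction, the estimate is 16.7 kcal/mol. This reaction's calculated barrier is 16.3 kcal/mol. This barrier lies inside the span in which eight of ten of the card's barriers lie. The estimate missed by 0.4 kcal/mol, too high; that is smaller than the card's mean error of 2.0 kcal/mol. For the two forming bonds the card keeps two counts: one of the shorter and one of the longer in each reaction; at the saddle point, the shorter forming bond (C7-C8 here) spans 2.05 Å to 2.13 Å over the card's middle eight tenths, is estimated at 2.10 Å and calculated at 2.09 Å; the longer forming bond (C9-C4 here) spans 2.39 Å to 2.50 Å over the card's middle eight tenths, is estimated at 2.45 Å and calculated at 2.46 Å.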